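Take the reaction as drawn: `CN(C)[C:8](=[S:6])[O:2][CH2:4]/[CH:5]=[CH:3]/c1cc(F)cc(F)c1>>CN(C)[C:8]([S:6][C@H:3](c1cc(F)cc(F)c1)[CH:5]=[CH2:4])=[O:2]`. On the left, C8 carries a dimethylamino group, is double-bonded to S6 and single-bonded to O2. O2 is bonded to the methylene carbon C4, C4 is bonded to C5, and C5 is double-bonded to C3, which bears a phenyl ring with two fluorines.

On the right, S6-C3 is a new bond and O2-C4 is lost. As drawn, C8-O2 rises to a double bond and S6-C8 drops to a single bond. Likewise, C4-C5 rises to a double bond and C5-C3 drops to a single bond. The reacting atoms form a ring of six atoms at the saddle point, in the chair shape.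

As drawn, from left to right, this step is a [3,3] rearrangement of an O-allylic thiono compound to the S-allylic thiolo compound, drawn as one step.

How high is that saddle point, what happens to the number as the kind of energy changes, and from where is it counted?

Height comes first. Here the level is ωB97M-V/def2-TZVP//B3LYP-D3(BJ)/def2-SVP in the gas phase, energies are told in electronic energy and a barrier is measured from the reactant at its lowest located minimum, save where something else is named. The saddle point stands at a 33.1 kcal/mol barrier at ωB97M-V/def2-TZVP//B3LYP-D3(BJ)/def2-SVP in the gas phase, in electronic energy, above the reactant at its lowest located minimum.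

What do the other kinds of energy give? Next along the ladder of kinds stands a 31.3 kcal/mol barrier at ωB97M-V/def2-TZVP//B3LYP-D3(BJ)/def2-SVP in the gas phase, in electronic energy with zero-point energy, above the reactant at its lowest located minimum. The calculation continues with a 31.1 kcal/mol barrier at ωB97M-V/def2-TZVP//B3LYP-D3(BJ)/def2-SVP in the gas phase, in enthalpy, above the reactant at its lowest located minimum. Free energy shows a 32.1 kcal/mol barrier at ωB97M-V/def2-TZVP//B3LYP-D3(BJ)/def2-SVP in the gas phase, in free energy (harmonic, 1 atm), above the reactant at its lowest located minimum.

The soft vibrations are a separate matter. The treatment of low modes after Grimme places the entropy of each vibration between that of a harmonic oscillator and that of a free rotor, nearer the rotor the softer the vibration, while zero-point energy and enthalpy stay harmonic. This treatment brings a 31.8 kcal/mol barrier at ωB97M-V/def2-TZVP//B3LYP-D3(BJ)/def2-SVP in the gas phase, in free energy (low modes after Grimme, 1 atm), above the reactant at its lowest located minimum.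

What about the standard state? The harmonic treatment then has a 32.1 kcal/mol barrier at ωB97M-V/def2-TZVP//B3LYP-D3(BJ)/def2-SVP in the gas phase, in free energy (harmonic, 1 M), above the reactant at its lowest located minimum. The treatment after Grimme has a 31.8 kcal/mol barrier at ωB97M-V/def2-TZVP//B3LYP-D3(BJ)/def2-SVP in the gas phase, in free energy (low modes after Grimme, 1 M), above the reactant at its lowest located minimum.

Where does the count begin? The end of the path itself offers a second zero, and there the calculation has a 33.1 kcal/mol barrier at ωB97M-V/def2-TZVP//B3LYP-D3(BJ)/def2-SVP in the gas phase, in electronic energy, above the minimum at the reactant end of the path.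

Where does the step lead?

The step shows a reaction energy of -8.4 kcal/mol at ωB97M-V/def2-TZVP//B3LYP-D3(BJ)/def2-SVP in the gas phase, in electronic energy, between the minima at the two ends of the path.

The step carries a reaction energy of -5.8 kcal/mol at B3LYP-D3(BJ)/def2-SVP in the gas phase, in electronic energy, between the minima at the two ends of the path.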